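I look at the groups first, in `C/[N:2]=[N+:4](\C)[N-:1]c1c(F)c(F)c(F)c(F)c1F.C[C:6]#[CH:5]>>C[N:2]1[N:4](C)[N:1](c2c(F)c(F)c(F)c(F)c2F)[CH:5]=[C:6]1C`. N1 carries the pentafluorophenyl ring. N2 and N4 each carry a methyl group. C6 carries a methyl group and C5 carries a hydrogen.

The step drawn here, read from left to right, is a 1,3-dipolar cycloaddition of an azimine to an alkyne.

Two bonds must form: N2-C6 and N1-C5. C6-C5 drops to a double bond. N2-N4 drops to a single bond. At the transition state the reacting atoms form a ring of five atoms.

How high is the climb? The forecaster reasoned that the azimine is an electron-rich dipole with a small frontier gap. It thought the pentafluorophenyl group would pull density from N1 and temper that reactivity. It judged propyne to be essentially unactivated. The forecaster expected a barrier below that of an azide adding to a simple alkyne.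

And the energy of the whole step? The forecaster reasoned that two new sigma bonds should outweigh the lost pi bond and the delocalised dipole. It argued that three adjacent substituted nitrogens would cost something through lone-pair repulsion. It expected a release of energy smaller than in azide-alkyne addition.

Now I need numbers. Energies are given in electronic energy at ωB97M-V/def2-TZVP//B3LYP-D3(BJ)/def2-SVP in the gas phase, unless something else is named, and a barrier is counted from the separated molecules. The calculation gives an 18.2 kcal/mol barrier in electronic energy above the separated molecules at ωB97M-V/def2-TZVP//B3LYP-D3(BJ)/def2-SVP in the gas phase. The blind forecast of 13.0 kcal/mol for the barrier in electronic energy above the separated molecules at ωB97M-V/def2-TZVP//B3LYP-D3(BJ)/def2-SVP in the gas phase lies 5.2 kcal/mol under the calculated value.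

I commit to that value and change the kind of energy. Zero-point energy comes first, with a 19.6 kcal/mol barrier in electronic energy with zero-point energy above the separated molecules at ωB97M-V/def2-TZVP//B3LYP-D3(BJ)/def2-SVP in the gas phase. Enthalpy comes next, with an 18.8 kcal/mol barrier in enthalpy above the separated molecules at ωB97M-V/def2-TZVP//B3LYP-D3(BJ)/def2-SVP in the gas phase. For free energy I write down a 31.9 kcal/mol barrier in free energy (harmonic, 1 atm) above the separated molecules at ωB97M-V/def2-TZVP//B3LYP-D3(BJ)/def2-SVP in the gas phase.

The treatment of low modes after Grimme places each vibration's entropy between that of a harmonic oscillator and that of a free rotor, the softer the vibration the closer to the rotor, while zero-point energy and enthalpy stay harmonic. With that treatment I note a 32.1 kcal/mol barrier in free energy (low modes after Grimme, 1 atm) above the separated molecules at ωB97M-V/def2-TZVP//B3LYP-D3(BJ)/def2-SVP in the gas phase.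

The standard state is my last switch. It brings a 30.0 kcal/mol barrier in free energy (harmonic, 1 M) above the separated molecules at ωB97M-V/def2-TZVP//B3LYP-D3(BJ)/def2-SVP in the gas phase. Under the Grimme treatment it brings a 30.2 kcal/mol barrier in free energy (low modes after Grimme, 1 M) above the separated molecules at ωB97M-V/def2-TZVP//B3LYP-D3(BJ)/def2-SVP in the gas phase.

Now I keep the geometries and change the level. With the saddle point and the minima on both sides kept as optimised at B3LYP-D3(BJ)/def2-SVP, the barrier in electronic energy above the separated molecules in the gas phase comes to 12.1 kcal/mol at B3LYP-D3(BJ)/def2-SVP, 11.4 kcal/mol at B3LYP-D3(BJ)/6-31G(d), 16.2 kcal/mol at PBE0-D3(BJ)/def2-TZVP, 15.8 kcal/mol at ωB97X-D/def2-SVP and 18.2 kcal/mol at ωB97M-V/def2-TZVP.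

I set each against the geometry's own level. Going from B3LYP-D3(BJ)/def2-SVP to B3LYP-D3(BJ)/6-31G(d)//B3LYP-D3(BJ)/def2-SVP, in electronic energy in the gas phase, moves the barrier, counted from the separated molecules, by 0.6 kcal/mol, which counts as about the same. Then, going from B3LYP-D3(BJ)/def2-SVP to PBE0-D3(BJ)/def2-TZVP//B3LYP-D3(BJ)/def2-SVP, in electronic energy in the gas phase, raises the barrier, counted from the separated molecules, by 4.1 kcal/mol. Finally, going from B3LYP-D3(BJ)/def2-SVP to ωB97X-D/def2-SVP//B3LYP-D3(BJ)/def2-SVP, in electronic energy in the gas phase, raises the barrier, counted from the separated molecules, by 3.7 kcal/mol.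

Where does the step lead? The path ends with a -45.8 kcal/mol reaction energy in electronic energy between the minima at the two ends of the path at ωB97M-V/def2-TZVP//B3LYP-D3(BJ)/def2-SVP in the gas phase. The geometry's own level has a -45.3 kcal/mol reaction energy in electronic energy between the minima at the two ends of the path at B3LYP-D3(BJ)/def2-SVP in the gas phase. The two sides show a -51.3 kcal/mol reaction energy in electronic energy between the separate, relaxed molecules of the two sides at ωB97M-V/def2-TZVP//B3LYP-D3(BJ)/def2-SVP in the gas phase. The blind forecast of -38.0 kcal/mol for the reaction energy in electronic energy between the separate, relaxed molecules of the two sides at ωB97M-V/def2-TZVP//B3LYP-D3(BJ)/def2-SVP in the gas phase lies 13.3 kcal/mol over the calculated value.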